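I start with what is drawn: `n1([C@@H]2O[C@H](CO)[C@H](C2)OCc2ccc(cc2)Cl)[c:3](=[O:1])[nH:4]c(c(c1)C(F)(F)F)=O.[OH2:7]>>c1([n:4][c:3]([OH:1])n([C@H]2C[C@@H]([C@@H](CO)O2)OCc2ccc(cc2)Cl)cc1C(F)(F)F)=O.[OH2:7]`. On the left stand the substrate and one water. The substrate has a six-membered ring with two nitrogens and two carbonyl groups. N4 sits between the two carbonyl carbons and bears H4. C3 carries O1 as its carbonyl oxygen. The other ring neighbour of C3 is the nitrogen that holds the sugar ring. The trifluoromethyl group stands on a ring carbon next to the other carbonyl carbon. The sugar ring carries a hydroxymethyl group and a chlorobenzyl ether. The water holds H7 on O7. On the right, O1 bears the former H7, N4 has lost H4, and O7 holds the former H4. Two bonds form, O1-H7 and H4-O7. Two bonds break, N4-H4 and H7-O7. I commit to that reading.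

What happens here is a proton shift from a nitrogen to the oxygen of the carbonyl group beside it, with water carrying the proton.

Now the forecast. The forecaster was given the drawings, the bonds that change, the method and the questions, and no number. The forecaster expected the two transfers to be concerted and somewhat asynchronous. It reasoned that the trifluoromethyl group would make the proton on N4 more acidic and O1 slightly less basic. It judged that these effects should partly cancel, with the gain in acidity helping the N4 side. It argued that the two nitrogens beside O1 should keep that oxygen moderately basic. The forecaster thought the sugar and the chlorobenzyl ether would matter little. From how water-assisted shifts generally behave, the forecaster expected the barrier to lie well below that of the unassisted shift. It reasoned that charge separation would go unsupported in the gas phase, and it judged that this should keep the barrier up. The forecaster pictured both protons near the midpoint between the atoms that give and take them. It expected H4 to have moved well off N4 and H7 to be mostly delivered to O1. The forecaster expected H7-O7 to be well stretched from its normal length.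

I keep those expectations in mind and go to the calculation.

The geometries and energies were computed with OrbMol v2 (a neural network potential). The potential imitates ωB97M-V with def2-TZVPD. A small network taught on like steps at the potential's target DFT level adjusted the electronic energies and left the geometries unchanged.

Gas-phase electronic energy is meant, counted from the complex of the two partners.

This step has a barrier of 22.1 kcal/mol. The barrier is counted from a single arrangement and conformer of the partners, and a lower one is not ruled out.

The blind guess of 19.0 kcal/mol for the barrier ended up 3.1 kcal/mol too low.

Next comes a 14.2 kcal/mol reaction energy, between the two end minima, the products lying together as one complex.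

Now the geometry. I take the bonds that form, then those that break. Wiberg bond orders were taken from GFN2-xTB.

I read O1-H7 with a bond order of 0.31 at the saddle and H4-O7 with a bond order of 0.62. Around C3 the calculation yields N4-C3 with a bond order of 1.38 and C3-O1 with a bond order of 1.37. For the lengths of the forming bonds I note O1-H7 measuring 1.30 Å in the transition state and H4-O7 at 1.10 Å at the saddle point. H4-O7 at the saddle, 1.10 Å, is shorter than O1-H7, 1.30 Å. Beside them stand O1-H7 at 1.00 Å at the product end of the path and H4-O7 at 0.98 Å in the path's last minimum.

Now the bond at nitrogen. I read N4-H4 with a bond order of 0.23 at the saddle. For its length I note N4-H4 measuring 1.02 Å at the reactant end and N4-H4 at 1.47 Å at the transition state.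

The forecast of 1.28 Å for N4-H4 came out 0.19 Å too short.

Then the bond inside the water. I find H7-O7 with a bond order of 0.52. For this bond the optimised structures have an H7-O7 length of 0.97 Å in the path's first minimum and H7-O7 at 1.15 Å at the saddle. The expectation that H7 would be mostly delivered to O1 did not hold, as H7 is still closer to O7 at the saddle.

The guess of 1.25 Å for H7-O7 turned out 0.10 Å too long. Zero-point energy is not part of the electronic energies, and a hydrogen moves in this step.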